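Which bonds form and which break in each of the two reactions, and what does the calculation give for each of them?

`NC(O)(O)[N:8]=[C:2]=O.[H][H]>>NC(O)(O)[NH:8][CH:2]=O` is the first reaction and `[C-:1]#[O+:7].O=[C:5](CO)[NH:9]O>>O=[C:5](CO)[C:1](=[O:7])[NH:9]O` the second, and in each of them two bonds form and one breaks. In the reaction with hydrogen, the bonds that form are C2-Ha and N8-Hb, and the bond that breaks is Hb-Ha. N8-C2 drops to a single bond in that reaction. In the second reaction, the bonds that form are C5-C1 and N9-C1, and the bond that breaks is N9-C5. C1-O7 drops to a double bond in that reaction.

Now the reaction with hydrogen, atom by atom. The molecule with the isocyanate group, `NC(O)(O)[N:8]=[C:2]=O`, has a central carbon that bears an amino group, two hydroxyl groups and N8. N8 is double-bonded to C2, and C2 is double-bonded to a terminal oxygen. Opposite it stands `[H][H]`, the hydrogen molecule, with Hb bonded to Ha. The named atoms of this reaction are N8, C2, Hb and Ha. Once Hb-Ha breaks, each of its two atoms ends on a different heavy atom: Hb on N8 and Ha on C2. The product, `NC(O)(O)[NH:8][CH:2]=O`, has a formyl group on N8: C2 now bears Ha and keeps its oxygen. N8 carries a hydrogen that it did not have at the start. The amino group and the two hydroxyl groups on the central carbon stand unchanged on both sides of the drawing, and the carbon count stays at two, the central carbon and C2.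

The second reaction begins from `[C-:1]#[O+:7]`, carbon monoxide, with C1 and O7 joined by a triple bond, a formal minus charge on C1 and a formal plus charge on O7. Beside it stands `O=[C:5](CO)[NH:9]O`. In that molecule C5 is a carbonyl carbon that bears a hydroxymethyl group and N9, and N9 bears a hydrogen and a hydroxyl group. The named atoms of this reaction are C1, O7, C5 and N9. C1 enters between C5 and N9: N9-C5 breaks, C5-C1 forms and N9-C1 forms. The formal charges of the drawing are gone in the product, `O=[C:5](CO)[C:1](=[O:7])[NH:9]O`. There C1 is a carbonyl carbon bonded to C5 and to N9, and C5 keeps its own oxygen and its hydroxymethyl group. The new C5-C1 bond joins two carbonyl carbons directly. N9 keeps its hydrogen and its hydroxyl group on both sides of the drawing. The carbon chain counts two atoms at the start, the hydroxymethyl carbon and C5, and three at the end, with C1 added.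

The drawings also have something in common. Each product holds a carbonyl carbon bonded to a nitrogen that carries a hydrogen, and in each reaction a multiple bond ends with a lower order. They part in how the new bonds are placed. In the first reaction the two new bonds start from two different atoms of the hydrogen molecule and end on two neighbouring heavy atoms. In the second reaction both new bonds end on the same carbon atom, and the two atoms they link to were neighbours at the start. The heavy-atom skeleton of the first reaction keeps every link it had, whereas the skeleton of the second is opened at one link and a carbon atom is set into the gap. Side by side, the drawings differ in much, among it the atoms at the changing bonds: one or more of the bonds that form or break in the first reaction end at a hydrogen atom, in the second reaction none does; both start from two molecules and end as one; the two are paired because their electronic barriers lie within 5.0 kcal/mol, their heavy atoms within three, they share no molecule and are not of one class.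

The level is ωB97M-V/def2-TZVP on geometries from B3LYP-D3(BJ)/def2-SVP in the gas phase throughout; each barrier is counted from the separated molecules. Temperature 298.15 K; zero-point and thermal terms from a frequency calculation at B3LYP-D3(BJ)/def2-SVP.

From electronic energy to free energy, the first reaction's barrier in kcal/mol reads 58.4 (electronic energy), 60.2 (zero-point energy added), 58.4 (enthalpy), 67.7 (free energy, harmonic, 1 atm), 65.5 (free energy, low modes after Grimme, 1 M).

From electronic energy to free energy, the second reaction's barrier in kcal/mol reads 57.1 (electronic energy), 57.5 (zero-point energy added), 56.5 (enthalpy), 67.8 (free energy, harmonic, 1 atm), 66.0 (free energy, low modes after Grimme, 1 M).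

Moving the standard state from 1 atm to 1 M lowers both free-energy barriers by 1.9 kcal/mol at 298.15 K (RT ln 24.46): in each reaction two molecules become one saddle point. What is left of the last step once the standard state is set aside, about -0.3 in the first reaction and about +0.2 kcal/mol in the second, is the low modes' treatment after Grimme.

In electronic energy the first reaction's barrier is the higher by 1.3 kcal/mol; in free energy (low modes after Grimme, 1 M) the two lie within 1.0 kcal/mol of each other: the gap has closed to within that mark. Zero-point energy changes the first reaction's barrier less the second's by +1.4, the step to enthalpy by -0.8, the step to free energy by -2.0 and the last step by -0.4 kcal/mol: -1.8 kcal/mol in all, from +1.3 kcal/mol in electronic energy to -0.5 kcal/mol in free energy (low modes after Grimme, 1 M); a plus raises the first reaction's barrier against the second's. No other step moves the gap as far as the step to free energy does; that step leads in 42 of every 100 pairs of this kind (a hydrogen at the changing bonds in one reaction alone; both from two molecules to one) chosen as this one is, computed alike, in which one step leads at all; what the step to free energy gives, zero-point energy takes back in part. Going from enthalpy to free energy (harmonic, 1 atm) moves the second reaction's barrier by +11.3 and the first reaction's by +9.3 kcal/mol: the second reaction's step is the higher by 2.0 kcal/mol. The first reaction's step from enthalpy to free energy (harmonic, 1 atm), +9.3 kcal/mol, by its parts: +8.3 from translation, +0.9 from rotation, +0.1 kcal/mol from vibrations. The second reaction: translation +10.5, rotation +2.9, vibrations -2.1 kcal/mol: together the step of +11.3 kcal/mol from enthalpy to free energy (harmonic, 1 atm). The gap between the two steps comes from the motion of whole molecules (translation and rotation), 4.2 kcal/mol; 2.2 kcal/mol of it is taken back by the vibrations; the larger of the two differences comes from the motion of whole molecules in 82 of 100 pairs of this kind in which this step leads. In this pair the two zero-point steps stand the other way round; in 67 of 100 pairs of this kind the zero-point step is the lower where a hydrogen is among the atoms whose bonds form or break; this share is counted over all pairs of the kind, and asks only which zero-point step is the lower.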